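`N#C/[CH:6]=[CH:5]/[CH:7]=[CH2:4].CC1(C)CC(C)(C)[C:2]1=[S:9]>>CC1(C)CC(C)(C)[C:2]12[CH2:4][CH:7]=[CH:5][C@@H:6](C#N)[S:9]2`

`C/[CH:6]=[CH:5]/[CH:7]=[CH2:4].CC1(C)CC(C)(C)[C:2]1=[S:9]>>CC1(C)CC(C)(C)[C:2]12[CH2:4][CH:7]=[CH:5][C@@H:6](C)[S:9]2`

As drawn, from left to right, either reaction is a hetero-Diels-Alder reaction of a diene with a thiocarbonyl compound.

The single change between the two structures lies on C6: the cyano member carries a cyano group there, the methyl member a methyl group. Each diene is an open chain of four carbons, C4, C7, C5 and C6, with an unsubstituted methylene end at C4, double bonds at C4-C7 and C5-C6 as drawn, and a trans arrangement about C5-C6. The other molecule is common to both reactions: a thiocarbonyl compound built on a four-membered carbon ring, in which each of the two ring carbons flanking the thiocarbonyl carbon bears two methyl groups. In it C2 is the thiocarbonyl carbon, double-bonded to S9. Two new bonds form, C4-C2 and C6-S9, so each end of the diene is tied to the thiocarbonyl unit. As drawn, no bond breaks outright: C2-S9 drops to a single bond, C4-C7 drops to a single bond, C5-C6 drops to a single bond, and C7-C5 rises to a double bond. The varied group therefore sits directly on a reacting atom, one that gains a bond. Each product holds a new six-membered ring of five carbons and one sulfur atom. This ring runs through S9, C2, C4, C7, C5 and C6, and C2 also belongs to the original carbon ring, so the products are spiro compounds. In each product C6 is a stereocentre, bearing hydrogen, S9, C5 and the varied group.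

The barriers are given at B3LYP-D3(BJ)/def2-SVP, in the gas phase, all of them; at 1.0 kcal/mol or less a gap counts as too close to call; for either member a barrier is the height above the separated molecules; each structure is optimised at B3LYP-D3(BJ)/def2-SVP, and the harmonic frequencies are computed on it at the same level; a free energy here means 298.15 K and an ideal gas at 1 atm for every molecule; the free energy, unlike the electronic energy, counts that two separate molecules give up free motion to reach one saddle point.

In electronic energy one finds a barrier of 15.3 kcal/mol for the cyano member and of 12.7 kcal/mol for the methyl member; between the two lies a gap of 2.6 kcal/mol, the methyl member being the lower.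

In free energy, the cyano member has a barrier of 31.0 kcal/mol and the methyl member one of 28.6 kcal/mol: the two lie 2.4 kcal/mol apart, and the methyl member has the lower barrier.

From electronic energy to free energy the cyano member's barrier moves by +15.7 kcal/mol and the methyl member's by +15.9 kcal/mol; the gap, the methyl member's barrier less the cyano member's, goes from -2.6 kcal/mol to -2.4 kcal/mol: a move of 0.2 kcal/mol.

Taking the counted pairs of the class together, 80 pairs of 107 reactions, by size, the median move is 14.8 kcal/mol for a barrier and 0.2 kcal/mol for a gap, and eight gaps of ten move by 0.6 kcal/mol or less; of the 57 pairs with a called gap in electronic energy the order is the same in free energy for 54, the other way round for none and too close to call for 3; this pair is among those counted.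

If a further pair of this class is in question, the estimate of the gap in free energy is the gap in electronic energy, to within 0.6 kcal/mol in eight cases of ten; a barrier by itself moves by 14.8 kcal/mol in the median, at least twice as far as a gap (0.2 kcal/mol); the 0.6 kcal/mol comes from the spread of the gaps' moves and says nothing of the error of the harmonic treatment.

Worked on this pair: a move of 0.2 kcal/mol, within the allowance of 0.6 kcal/mol; the pair's order holds: the methyl member has the lower barrier in electronic energy and in free energy.

How often such an estimate holds was counted on some computed cases of the class; for further cases it may hold less often.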